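What has to be made and broken to get from the left side to the right side of `COCCC[C:9](C)([CH3:6])[S@:3](C)=[O:8]>>COCCC[C:9](C)=[CH2:6].C[S:3][OH:8]`?

Start with the bonds: H6-O8 is the one new bond, while H6-C6 and C9-S3 are gone on the product side. The step drawn here, read from left to right, is a sulfoxide syn elimination. On the left stands a single molecule, a sulfoxide. Its sulfur, S3, carries a methyl group, O8 through a double bond, and C9, and it is drawn with a defined configuration. C9 carries S3 and two methyl groups, one of which is C6 with H6 on it, along with a chain of three methylene groups ending in a methoxy group. C6 and O8 are linked through C9 and S3, and H6 passes from C6 to O8. On the right stand two molecules. One is an alkene: C6-C9 rises to a double bond, C6 is a methylene end, and C9 bears a methyl group and the chain with its methoxy end. The other is methanesulfenic acid, in which S3 bears a methyl group and O8, and O8 bears the former H6. Its sulfur-oxygen bond is drawn single, and the sulfoxide has that pair joined by a double bond.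

The two levels differ in how the energy is computed, not in the structures: the geometries are those of B3LYP-D3(BJ)/def2-SVP; a reaction energy is the difference between the separate, relaxed molecules of the two sides; electronic energies in the gas phase are used throughout. The reaction energy of this step is 16.9 kcal/mol at M06-2X/def2-TZVP, 18.4 kcal/mol at ωB97M-V/def2-TZVP, a shift of +1.5 kcal/mol. Among the 121 steps counted for this class, the same change of level shifts the reaction energy by +1.9 kcal/mol in the median, by +1.5 kcal/mol to +2.4 kcal/mol in eight of ten; not among those counted, this step lies at the lower end of that span. On a further step of the class, add 1.9 kcal/mol to its reaction energy at M06-2X/def2-TZVP to estimate the one at ωB97M-V/def2-TZVP; 0.5 kcal/mol is the margin, that span's farthest reach from its median; what the margin covers is the shift's spread among the counted steps, not the error of either level. On this step: 16.9 kcal/mol plus 1.9 kcal/mol gives 18.8 kcal/mol; the calculation at ωB97M-V/def2-TZVP has 18.4 kcal/mol; the two values lie 0.4 kcal/mol apart, inside the margin; if the 1.9 kcal/mol is left out, the gap comes to 1.5 kcal/mol.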